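`C[N-:2][N+:6]#[C:3]C(F)(F)F.COC[C:5]#[C:8]C`

Let us start with the ring of five atoms in which everything happens: N2, N6, C3, C5 and C8. Three of them come from one molecule, `C[N-:2][N+:6]#[C:3]C(F)(F)F`. There N2 carries a methyl group and a formal negative charge, N6 carries the formal positive charge, and C3 holds the trifluoromethyl group. The other two come from the alkyne `COC[C:5]#[C:8]C`. Its C5 bears the methoxymethyl group, and C8 bears a methyl group. The product is `COC[c:5]1[c:3](C(F)(F)F)[n:6][n:2](C)[c:8]1C`, a ring of five members as drawn, with every substituent still on the atom where it began.

Which bonds have to change? You can read that off the drawings. C3-C5 forms, and N2-C8 forms, and these two new bonds close the ring. The triple bond C5-C8 of the alkyne ends up as a ring bond. The triple bond C3-N6 of the other partner does too.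

That leaves you with the open questions. Where on the path does the transition state lie? How high is it? How do the two new bonds stand relative to one another when the system gets there? And does the path pass through any resting place on the way?

Before any number, two conventions. For the bonds, the charges are IAO charges and the bond orders are of Wiberg's kind, in the IAO basis. For the energies, what follows is electronic energy at B3LYP-D3(BJ)/def2-SVP in the gas phase wherever nothing else is named, with each barrier counted from the complex of the two partners.

Now walk the path from the reactant end, and keep your eyes on the two gaps that have to close, the one between C3 and C5 and the one between N2 and C8. Where is the top? In the calculation, the transition state lies at 20% of the stretch of the path in which the bonds change. Look at the molecule there: 20% into the stretch of the path in which the bonds change, the electronic energy at B3LYP-D3(BJ)/def2-SVP in the gas phase stands at 10.0 kcal/mol above the complex of the two partners; C3-C5 is 2.35 Å long (bond order 0.21), N2-C8 is 2.49 Å long (0.16). What does that say about the position of the saddle point? Here judged by how far the bond changes have come, the transition state is early. And which of the two new bonds has come further? The computed bond orders say that C3-C5 and N2-C8 are about equally far along at the transition state.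

How high is the climb, then? The path's own level gives a barrier in electronic energy above the complex of the two partners at B3LYP-D3(BJ)/def2-SVP in the gas phase that comes to 10.0 kcal/mol. A second level on the same geometries gives a barrier in electronic energy above the complex of the two partners at ωB97M-V/def2-TZVP//B3LYP-D3(BJ)/def2-SVP in the gas phase that comes to 12.4 kcal/mol.

Is there a stop beyond the top? As computed, the path runs in one stage. You can also ask where each new bond passes the midpoint of its change: C3-C5 reaches half of its change at 47% of the stretch of the path in which the bonds change, and N2-C8 reaches half of its change at 56% of that stretch.

What remains is the product end. Look again at the same two distances and at the energy, now that the ring is closed: 99% into the stretch of the path in which the bonds change, the electronic energy at B3LYP-D3(BJ)/def2-SVP in the gas phase stands at 83.5 kcal/mol below the complex of the two partners; C3-C5 is 1.47 Å long (bond order 1.24), N2-C8 is 1.42 Å long (1.18).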